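A methyl group sits on each of the two reacting carbons in `C=[CH:4]C.C[C:2](=O)[NH2:3]>>C=[C:4](C)[C:2](C)=O.[NH3:3]`. A class here gathers steps in which the same bonds change; in this step a carbon-carbon bond forms, a hydrogen-nitrogen bond forms, a carbon-hydrogen bond breaks and a carbon-nitrogen bond breaks; its fellow members are steps that start from two molecules, from a public data set, recomputed here. For the class it counts which bonds change and which of them share an atom, nothing else in the molecules; no member has more than 10 non-hydrogen atoms.

Propene, `C=[CH:4]C`, supplies C4, the internal carbon of its alkene. Three partners are bonded to C4 as drawn: a methyl group, the methylene end through the double bond, and H4. Acetamide, `C[C:2]([NH2:3])=O`, supplies C2, its carbonyl carbon, and N3, its amino nitrogen. C2 bears a methyl group, a doubly bonded oxygen and N3, and it carries no hydrogen. N3 bears two hydrogens of its own besides its bond to C2. All the species are drawn without formal charges. Each reactant contributes one bond to the change: C4-H4 breaks in propene and C2-N3 breaks in acetamide. Between the two molecules, C2-C4 forms and N3-H4 forms. At the saddle point, the reacting atoms C2, C4, H4 and N3 form a ring of four atoms. The new bond in the ketone `C=[C:4](C)[C:2](C)=O` is C2-C4: C4 now bears the acetyl group in the position that H4 held. The new bond in ammonia, `[NH3:3]`, is N3-H4, and N3 now bears three hydrogens.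

Gas phase, electronic energies, barriers from the separated molecules; the geometries come from B3LYP-D3(BJ)/def2-SVP. From B3LYP-D3(BJ)/def2-SVP to ωB97M-V/def2-TZVP this step's barrier goes from 69.4 kcal/mol to 75.1 kcal/mol: by +5.7 kcal/mol. The class's own record, 130 steps computed alike: a median move of +4.6 kcal/mol, eight of ten from +3.1 kcal/mol to +6.4 kcal/mol: this step lies inside that span. For a next step computed alike expect the barrier at ωB97M-V/def2-TZVP within 1.8 kcal/mol of its barrier at B3LYP-D3(BJ)/def2-SVP plus the class's median: in the class itself that held for eight of ten or more of the steps. Left as it stands, this step's 69.4 kcal/mol at B3LYP-D3(BJ)/def2-SVP lies 5.7 kcal/mol from its barrier at ωB97M-V/def2-TZVP; adding the median gives 74.0 kcal/mol and leaves 1.1 kcal/mol: within the allowance. This step is one of the 130 steps counted.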